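The groups on the reacting atoms can be read off the drawn reaction, `c1cccc(CO[C@@]2([C@]([NH2+:7]CCC)([O-:6])OCC(F)(F)F)C=C[C@@H](O)[C@H](O)C2)c1F.[nH:2]1[c:1](=[O:5])cccc1>>O([C@@]1([C@@](OCC(F)(F)F)([OH:6])[NH:7]CCC)C=C[C@@H](O)[C@H](O)C1)Cc1ccccc1F.[OH:5][c:1]1[n:2]cccc1`. In the substrate, N7 bears a propyl group, H7 and a formal positive charge, and O6 bears a formal negative charge. N7 and O6 sit on one tetrahedral carbon, which also carries a trifluoroethoxy group and a carbon of a cyclohexene ring. In the pyridone, H2 sits on the ring nitrogen N2, and the neighbouring C1 bears O5 as a carbonyl oxygen. Two bonds must form, O6-H2 and H7-O5, and two must break, N7-H7 and N2-H2. So H2 goes from the pyridone to O6, and H7 goes from N7 to O5. In the drawn products, N7 and O6 are neutral, N2 is a bare ring nitrogen, O5 bears the former H7, and O5-C1 becomes a single bond. The drawing shows a proton relay through 2-pyridone that turns a zwitterionic tetrahedral adduct into the neutral form.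

What are the lengths of the four bonds to H2 and H7 at the transition state, set against their lengths on either side? For the breaking bonds, the computation gives an N7-H7 distance of 1.05 Å at the path's reactant end and an N2-H2 distance of 1.05 Å at the reactant end. For the forming bonds, it has an O6-H2 length of 1.00 Å at the product end and an H7-O5 distance of 1.00 Å at the product end of the path. Between the two forming bonds, H7-O5 at the saddle, 1.29 Å, is longer than O6-H2, 1.19 Å. Between the two breaking bonds, N2-H2 at the saddle, 1.29 Å, is longer than N7-H7, 1.21 Å.

How much bonding do these four contacts show in that same structure? Throughout, the Wiberg bond orders were taken from GFN2-xTB. The forming bonds carry an O6-H2 bond order of 0.45 at the transition state and an H7-O5 bond order of 0.35. The breaking bonds carry an N7-H7 bond order of 0.52 and an N2-H2 bond order of 0.42. And the carbon-oxygen bond on the pyridone ring? The saddle point shows an O5-C1 bond order of 1.34.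

What is the barrier, and where does the step end? For the energies, barriers count from the reactant-side minimum, as gas-phase electronic energy, unless said otherwise; at the reactant end the molecules form a single complex. Behind the energies and geometries stands OrbMol v2, a neural network potential. This step has a 5.9 kcal/mol barrier. It comes with a reaction energy of -2.2 kcal/mol, from start to end of the path, where the products stay together as one complex. The path started from one starting conformer. The potential mimics ωB97M-V in def2-TZVPD. A shift fitted to DFT on steps of this kind lowered the energy of the saddle point by three tenths of a kcal/mol.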